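We put the step on the board: `COC(OC)/[C:9](C)=[S+:6]/[O-:3].C[C:2]#[C:1]Br>>COC(OC)[C@:9]1(C)[S:6][O:3][C:2](C)=[C:1]1Br`. Let us read the left side atom by atom. C9 bears a methyl group and a dimethoxymethyl group, with two methoxy groups on the carbon next to C9, and it is doubly bonded to S6. S6 bears O3, and as drawn S6 has the formal plus charge and O3 the formal minus charge. C9, S6 and O3 make a three-atom unit, with S6 as its middle atom and C9 and O3 as its ends. In the second molecule, C1 and C2 are the carbons of the triple bond: C1 bears the bromine and C2 bears a methyl group. The bromine and the methyl group are the only substituents on that triple bond.

Now the right side. Two bonds form, C9-C1 and O3-C2. We see that C9 goes to the carbon with the bromine, and O3 goes to the carbon with the methyl group. C9-S6 drops to a single bond, and C1-C2 is drawn there as a double bond, with the bromine still on C1 and the methyl group still on C2. The drawn product has a ring of five atoms. Going round it we meet C9, S6, O3, C2 and C1, and the drawn product carries no formal charges.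

The step drawn here, read from left to right, is a 1,3-dipolar cycloaddition of a sulfine (a thiocarbonyl oxide) to an alkyne. This sulfine has two forms, and this step starts from the one with the larger group on carbon across from the oxygen; its barrier and reaction energy count from that form alone.

Two conventions go on the board next. Here the level is B3LYP-D3(BJ)/def2-SVP in the gas phase, energies are told in electronic energy and a barrier is measured from the complex of the two partners, save where something else is named. By bond order is meant the Wiberg bond order in the IAO basis.

We turn to the computed path and keep our eyes on two pairs of atoms, C9 with C1 and O3 with C2: 23% into the stretch of the path in which the bonds change, the electronic energy at B3LYP-D3(BJ)/def2-SVP in the gas phase stands at 20.2 kcal/mol above the complex of the two partners; C9-C1 is 2.44 Å long (bond order 0.17), O3-C2 is 2.32 Å long (0.16).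

Where does the transition state lie on this path? The transition state is reached at 36% of the stretch of the path in which the bonds change. How high does it stand? The calculation gives a 22.0 kcal/mol barrier above the complex of the two partners, in electronic energy at B3LYP-D3(BJ)/def2-SVP in the gas phase. Beside that barrier stands a 29.1 kcal/mol barrier above the complex of the two partners, in electronic energy at ωB97M-V/def2-TZVP//B3LYP-D3(BJ)/def2-SVP in the gas phase. How far have the two forming bonds come at that saddle point? Early or late is judged here by the bond orders: on average the two forming bonds have come 28% of their way at the transition state (early under 40%, late over 60%), which makes it early; the place on the way, in per cent of the stretch, is a second measure. The path runs in one stage.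

We go on along the computed path and look again at C9-C1 and O3-C2: 77% into the stretch of the path in which the bonds change, the electronic energy at B3LYP-D3(BJ)/def2-SVP in the gas phase stands at 8.8 kcal/mol below the complex of the two partners; C9-C1 is 1.80 Å long (bond order 0.84), O3-C2 is 1.70 Å long (0.80).

The path goes on beyond the point at 77% of that stretch: the energy there is still 48.1 kcal/mol above the minimum at the product end of the path. The step as drawn comes out with a -56.9 kcal/mol reaction energy between the minima at the two ends of the path, in electronic energy at B3LYP-D3(BJ)/def2-SVP in the gas phase. A basis as small as def2-SVP describes oxidised sulfur poorly. On the same geometries the more reliable ωB97M-V/def2-TZVP gives this step a reaction energy of -49.8 kcal/mol.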